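`CC(=O)c1ccc([C:4]2=[CH:5][C:9](=O)[C@@H:7]2C)cc1`

What sits on the reacting atoms? The reactant has a four-membered ring. C4 carries an aryl ring that bears an acetyl group, C5 carries one hydrogen, C9 is the carbonyl carbon, and C7 carries a methyl group and one hydrogen. Drawn in full, the step is `CC(=O)c1ccc([C:4]2=[CH:5][C:9](=O)[C@@H:7]2C)cc1>>CC(=O)c1ccc(/[C:4]([CH:5]=[C:9]=O)=[CH:7]\C)cc1`. Reading the two sides against each other, C9-C7 breaks, C9-C5 gains double-bond character, C4-C7 rises to a double bond, and C5-C4 drops to a single bond.

The step drawn here, read from left to right, is an electrocyclic ring opening of a cyclobutenone to a vinylketene.

What could be claimed before any calculation? From the structures one would expect the methyl group on C7 to rotate outward as the ring opens. The forecaster reasoned that this outward rotation and the conjugation of the aryl group would trim the barrier somewhat. The forecaster judged that the gain from opening the ring would be offset by the lost sigma bond and the limited stability of a ketene. It expected the product to lie above the reactant in electronic energy.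

Those are claims, and each needs a number. Energies are given in electronic energy at ωB97M-V/def2-TZVP//B3LYP-D3(BJ)/def2-SVP in the gas phase, unless something else is named, and a barrier is counted from the reactant at its lowest located minimum.

How high is the saddle point, then? The calculation gives a barrier of 27.9 kcal/mol in electronic energy above the reactant at its lowest located minimum at ωB97M-V/def2-TZVP//B3LYP-D3(BJ)/def2-SVP in the gas phase. As to that height, the blind forecast of 27.0 kcal/mol for the barrier in electronic energy above the reactant at its lowest located minimum at ωB97M-V/def2-TZVP//B3LYP-D3(BJ)/def2-SVP in the gas phase lies 0.9 kcal/mol under the calculated value and counts as a hit.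

But is a bare electronic energy the quantity to quote? Zero-point energy is the vibrational energy that a molecule keeps even in its lowest vibrational state. Once it is included, the calculation has a barrier of 26.1 kcal/mol in electronic energy with zero-point energy above the reactant at its lowest located minimum at ωB97M-V/def2-TZVP//B3LYP-D3(BJ)/def2-SVP in the gas phase. What does enthalpy say? It comes with a barrier of 26.2 kcal/mol in enthalpy above the reactant at its lowest located minimum at ωB97M-V/def2-TZVP//B3LYP-D3(BJ)/def2-SVP in the gas phase. Free energy is the next thing to ask for, and the harmonic treatment returns a barrier of 26.2 kcal/mol in free energy (harmonic, 1 atm) above the reactant at its lowest located minimum at ωB97M-V/def2-TZVP//B3LYP-D3(BJ)/def2-SVP in the gas phase. How much hangs on the low modes? Treating them separately yields a barrier of 26.1 kcal/mol in free energy (low modes after Grimme, 1 atm) above the reactant at its lowest located minimum at ωB97M-V/def2-TZVP//B3LYP-D3(BJ)/def2-SVP in the gas phase. The standard state remains to be checked. With the harmonic treatment, the other standard state yields a barrier of 26.2 kcal/mol in free energy (harmonic, 1 M) above the reactant at its lowest located minimum at ωB97M-V/def2-TZVP//B3LYP-D3(BJ)/def2-SVP in the gas phase. With the low modes after Grimme, it yields a barrier of 26.1 kcal/mol in free energy (low modes after Grimme, 1 M) above the reactant at its lowest located minimum at ωB97M-V/def2-TZVP//B3LYP-D3(BJ)/def2-SVP in the gas phase.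

From where was all this counted? Every barrier so far starts from the reactant at its lowest located minimum. The minimum at the reactant end of the path is a starting point of its own, with a barrier of 27.9 kcal/mol in electronic energy above the minimum at the reactant end of the path at ωB97M-V/def2-TZVP//B3LYP-D3(BJ)/def2-SVP in the gas phase.

Where does the step lead?

The step has a reaction energy in electronic energy between the minima at the two ends of the path at B3LYP-D3(BJ)/def2-SVP in the gas phase that comes to 1.8 kcal/mol.

It also has a reaction energy in electronic energy between the minima at the two ends of the path at ωB97M-V/def2-TZVP//B3LYP-D3(BJ)/def2-SVP in the gas phase that comes to 2.6 kcal/mol.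

The calculation adds a reaction energy in electronic energy between the separate, relaxed molecules of the two sides at ωB97M-V/def2-TZVP//B3LYP-D3(BJ)/def2-SVP in the gas phase that comes to 1.4 kcal/mol.

The blind forecast of 1.0 kcal/mol for the reaction energy in electronic energy between the separate, relaxed molecules of the two sides at ωB97M-V/def2-TZVP//B3LYP-D3(BJ)/def2-SVP in the gas phase lies 0.4 kcal/mol under the calculated value and counts as a hit.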